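`Br[C:5]#[N+:7][O-:6].O=C(c1ccco1)[CH:2]=[CH2:8]`

The bonds to be made, C5-C8 and O6-C2, stand in the reaction as drawn: `Br[C:5]#[N+:7][O-:6].O=C(c1ccco1)[CH:2]=[CH2:8]>>O=C(c1ccco1)[C@H:2]1[O:6][N:7]=[C:5](Br)[CH2:8]1`. The step drawn here, read from left to right, is a 1,3-dipolar cycloaddition of a nitrile oxide to an alkene. The left side holds two molecules. One is bromonitrile oxide, a chain of bromine, C5, N7 and O6, with a triple bond between C5 and N7, a formal positive charge on N7 and a formal negative charge on O6. The other is a vinyl ketone: C8 is a terminal methylene carbon, double-bonded to C2, and C2 carries one hydrogen and the carbonyl carbon, whose second substituent is a furan ring, joined through the ring carbon next to the furan oxygen. The right side holds one molecule, with a five-membered ring of O6, N7, C5, C8 and C2. The new bonds are C5-C8, between the nitrile oxide carbon and the methylene end, and O6-C2, between the oxygen and the carbon that bears the ketone. No bond breaks as drawn: C5-N7 drops to a double bond, C8-C2 drops to a single bond, and the formal charges are gone from the product. In the product, bromine sits on C5, two hydrogens on C8, and one hydrogen and the furyl ketone group on C2, which is drawn as a stereocentre. A reaction energy is the difference between the separate, relaxed molecules of the two sides; electronic energies in the gas phase are used throughout; the geometries come from B3LYP-D3(BJ)/def2-SVP and stay the same at both levels. This step's reaction energy is -48.4 kcal/mol at B3LYP-D3(BJ)/def2-SVP and -55.9 kcal/mol at ωB97M-V/def2-TZVP: the reaction energy shifts by -7.5 kcal/mol. For this class (1,539 counted steps), the shift has its median at -7.2 kcal/mol; -9.6 kcal/mol to -5.8 kcal/mol holds eight of ten; this step, one of those counted, lies inside that span. As to a further step of the class, the estimate of the reaction energy at ωB97M-V/def2-TZVP is the value at B3LYP-D3(BJ)/def2-SVP less 7.2 kcal/mol, give or take 2.4 kcal/mol, as far as that span reaches from the median; such a margin covers the move from one level to the other and says nothing of the error left at the second. Worked on this step, -48.4 kcal/mol less 7.2 kcal/mol makes -55.6 kcal/mol; at ωB97M-V/def2-TZVP the calculation gives -55.9 kcal/mol, a gap of 0.3 kcal/mol, inside the margin.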